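`CC(C)[C:2](=[CH2:1])[N-:6][N+:7]#[C:3]C`

Bonds to account for: C3-C1, C2-C1, N6-C2 and C3-N7, all labelled in `CC(C)[C:2](=[CH2:1])[N-:6][N+:7]#[C:3]C>>CC(C)[C:2]1=[N:6][N:7]=[C:3](C)[CH2:1]1`.

As drawn, from left to right, this step is a 1,5-electrocyclisation of an N-vinyl nitrile imine.

C3-C1 forms, the one new bond of the step, and no bond is lost outright. C2-C1 drops to a single bond. N6-C2 rises to a double bond. C3-N7 is drawn as a triple bond on the left and as a double bond on the right.

The reactant is an open chain. C1 is a methylene end, double-bonded to C2, and C2 carries an isopropyl group and N6. N6 bears the formal negative charge and N7 the formal positive charge. C3, triply bonded to N7, carries a methyl group.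

The product is a neutral five-membered ring of three carbons and two adjacent nitrogens, with no formal charges. C1 is now a methylene joining C2 and C3.

The geometries come from B3LYP-D3(BJ)/def2-SVP and stay the same at both levels; by reaction energy is meant the difference between the reactant and the product, each at its lowest located minimum; electronic energies in the gas phase are used throughout. From M06-2X/def2-TZVP to ωB97M-V/def2-TZVP this step's reaction energy goes from -45.2 kcal/mol to -50.6 kcal/mol: the reaction energy shifts by -5.4 kcal/mol. For this class (133 counted steps), the median shift is -5.8 kcal/mol, with eight of ten between -6.5 kcal/mol and -5.1 kcal/mol; among those counted, this step lies inside that span. As to a further step of the class, take 5.8 kcal/mol off its reaction energy at M06-2X/def2-TZVP to estimate the one at ωB97M-V/def2-TZVP; 0.7 kcal/mol is the margin, as far as that span reaches from the median; the margin is on the shift between the two levels alone, not on how accurate either level is. On this step: -45.2 kcal/mol less 5.8 kcal/mol gives -51.0 kcal/mol, where ωB97M-V/def2-TZVP gives -50.6 kcal/mol, a gap of 0.4 kcal/mol, inside the margin.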